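Along this step, which moves first: the one bond that breaks or the one bond that forms?

The reaction as drawn is `CCC(=O)/[CH:6]=[CH:9]/[CH2:2][O:3][C:8](N(C)C)=[S:4]>>CCC(=O)[C@@H:6]([CH:9]=[CH2:2])[S:4][C:8](N(C)C)=[O:3]`.

As drawn, from left to right, this step is a [3,3] rearrangement of an O-allylic thiono compound to the S-allylic thiolo compound, drawn as one step.

In the reactant, C2 is a methylene carbon that carries O3, and O3 is joined to C8. C8 bears the dimethylamino group and a double bond to S4. On its other side, C2 is joined to C9, and C9 is double-bonded to C6, which carries the propanoyl group. In the product, S4 links C6 to C8, O3 has become the carbonyl oxygen on C8, and C9 and C2 make up a terminal vinyl group. Reading the two structures side by side, S4-C6 forms and O3-C2 breaks. In the same step, C8-O3 rises to a double bond, S4-C8 drops to a single bond, C2-C9 rises to a double bond and C9-C6 drops to a single bond.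

Does an intermediate interrupt these changes? How far has each bond come at the saddle point, and how high does that point lie?

The path runs in one stage. At the transition state the reacting atoms form a ring of six atoms in a chair, with S4-C6 at 2.61 Å and O3-C2 at 1.92 Å at the transition state. The two ends of the path give the scale: O3-C2 measuring 1.43 Å at the reactant end of the path and S4-C6 measuring 1.87 Å at the product end of the path.

Lengths alone leave the progress of each bond open, and here the bond orders are of Wiberg's kind, in the IAO basis and the charges are IAO charges, at B3LYP-D3(BJ)/def2-SVP. In these terms, S4-C6 has made 30% of its change in bond order at the transition state, and O3-C2 has made 55% of its change in bond order. As for the sequence, along the path O3-C2 changes before S4-C6.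

Which bond carries the motion across the saddle point? The optimised structure has a single imaginary frequency of 369i cm-1, and O3-C2 makes up 80% of the stretching of the two forming and breaking bonds in the imaginary mode.

Where does the charge go as O3 leaves C2? O3 carries -0.33 e on O3 at the reactant end of the path and then -0.43 e on O3 at the transition state, and S4 carries -0.31 e on S4 at the reactant end of the path and then -0.22 e on S4 at the transition state. On the position of this structure along the path, the saddle point is central.

What remains is the height of the climb and the place where the step ends. Unless the sentence names something else, read every energy as electronic energy at ωB97M-V/def2-TZVP on geometries from B3LYP-D3(BJ)/def2-SVP in the gas phase and every barrier as measured from the minimum at the reactant end of the path. The calculation gives a 34.2 kcal/mol barrier at ωB97M-V/def2-TZVP//B3LYP-D3(BJ)/def2-SVP in the gas phase, in electronic energy, above the minimum at the reactant end of the path. For the step as a whole, the result is a -1.8 kcal/mol reaction energy at ωB97M-V/def2-TZVP//B3LYP-D3(BJ)/def2-SVP in the gas phase, in electronic energy, between the minima at the two ends of the path.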